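A: Here is the molecule: `c1[c:4]([c:5]([c:6](cc1)[F:1])-[c:7]1[s:8]c(c(C(c2ccc(cc2)Cl)=O)[c:3]1[CH2:2]C(C)(C)C)N)[F:9]`. The neural network potential OrbMol v2 gave both energies and geometries.

B: I'll walk it from the tert-butyl end. That group's central carbon holds a methylene carbon carrying H2, and the methylene sits on C3 of a thiophene ring.

A: Carry on round the thiophene. The next ring carbon bears a ketone, and the ketone leads to a benzene ring with a chlorine para to the carbonyl. After that comes a ring carbon bearing an amino group, then S8, then C7.

B: C7 holds the last ring through C5, a difluorophenyl ring. Neither that ring nor the thiophene changes its bonds in this motion. What is C7-C5 doing, then?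

A: No bond forms or breaks: this is a rotation around the bond that joins two aromatic rings, through the plane.

B: Which groups stand beside that bond?

A: Around C7-C5, S8 is bare, C3 bears a methylene carbon, C6 bears a fluorine and C4 bears a fluorine.

B: Which atoms face each other when the two rings come into one plane?

A: In the flat form C3 lines up with C6, and S8 with C4.

B: How far does the ring pair turn across the three points?

A: The twist of one ring against the other reads 6° at the saddle point, against about 60° at the start and about 60° at the end. The torsion C3-C7-C5-C4 is 175° at the saddle point.

B: How near do the flanking atoms come on each side?

A: Where C3 passes C6, the nearest approach is H2···F1 at 1.95 Å. Where S8 passes C4, S8···F9 closes to 2.51 Å at the saddle point.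

B: Does the framework around the moving bond respond?

A: C7-C5 passes from 1.47 Å at the start to 1.49 Å at the transition state and to 1.47 Å at the end. The angle C3-C7-C5 goes from 128° at the start to 135° at the transition state and to 128° at the end.

B: What level of theory stands behind those numbers?

A: The potential mimics ωB97M-V with def2-TZVPD.

B: And what does the passage cost?

A: Energies are gas-phase electronic energy, measured from the starting minimum.

B: On that scale, the ring pair crosses a 15.4 kcal/mol barrier.

A: The barrier rests on a single initial conformer.

B: How do the two minima compare?

A: End minus start comes to 0.1 kcal/mol, and the two count as level.

B: What about turning the other way round?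

A: A turn in the opposite sense is equivalent in the drawing, as one ring is symmetric about the axis, and was not computed.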